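In `C[CH2:2][C:1](C)(C[C:3](N)=[O:6])[OH:5]` the carbon C1 carries a methyl group, the hydroxyl oxygen O5 with its hydrogen H5, the methylene C2 of an ethyl group, and a further methylene that links it to C3. C3 is the carbon of a primary amide: it bears the amino group and the carbonyl oxygen O6.

What has to change to reach `C[CH2:2][C:3](N)(C[C:1](C)=[O:5])[OH:6]`? The ethyl group leaves one carbon for the other: C1-C2 breaks and C2-C3 forms. The hydrogen changes oxygen in the same step: O5-H5 breaks and O6-H5 forms. C1-O5 rises to a double bond, which leaves a methyl ketone at C1. C3-O6 drops to a single bond, and C3 ends with the amino group, a hydroxyl group, the ethyl group and the linking methylene.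

How are these atoms arranged where the energy is at its top? At the saddle point the reacting atoms form a ring of six atoms. That saddle point and the minima on both sides of it were optimised at B3LYP-D3(BJ)/def2-SVP; each further level is a single point on those same structures.

How high is the barrier, and by how much does its value depend on the level that is named with it? A convention comes before any value: energies are given in electronic energy at B3LYP-D3(BJ)/def2-SVP in the gas phase, unless something else is named, and a barrier is counted from the minimum at the reactant end of the path.

What does the step to another level do to the number? The calculation finds that in electronic energy in the gas phase, the change from B3LYP-D3(BJ)/def2-SVP to M06-2X/def2-TZVP//B3LYP-D3(BJ)/def2-SVP raises the barrier, counted from the minimum at the reactant end of the path, by 7.1 kcal/mol.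

And the remaining level? Here, in electronic energy in the gas phase, the change from B3LYP-D3(BJ)/def2-SVP to ωB97M-V/def2-TZVP//B3LYP-D3(BJ)/def2-SVP raises the barrier, counted from the minimum at the reactant end of the path, by 6.9 kcal/mol.

Which barriers stand behind these two shifts? In the same order of levels, with the saddle point and the minima on both sides kept as optimised at B3LYP-D3(BJ)/def2-SVP, the barrier in electronic energy above the minimum at the reactant end of the path in the gas phase comes to 70.5 kcal/mol at B3LYP-D3(BJ)/def2-SVP, 77.6 kcal/mol at M06-2X/def2-TZVP and 77.5 kcal/mol at ωB97M-V/def2-TZVP.

What separates the two ends of the path? For the amide and the ketone the geometry's own level yields a reaction energy in electronic energy between the minima at the two ends of the path at B3LYP-D3(BJ)/def2-SVP in the gas phase that comes to 18.8 kcal/mol. The single points then give a reaction energy in electronic energy between the minima at the two ends of the path at M06-2X/def2-TZVP//B3LYP-D3(BJ)/def2-SVP in the gas phase that comes to 17.4 kcal/mol, and finally a reaction energy in electronic energy between the minima at the two ends of the path at ωB97M-V/def2-TZVP//B3LYP-D3(BJ)/def2-SVP in the gas phase that comes to 17.1 kcal/mol.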